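In `C[C:2](F)=[C:7]=O`, C2 carries a methyl group and a fluorine and is doubly bonded to C7, which holds a second double bond to oxygen. In `COC(=O)OC[CH:9]=[O:5]`, C9 bears one hydrogen and is doubly bonded to O5, and next to it stands a methylene group that carries the carbonate.

What do the two make? The product is `COC(=O)OC[C@H:9]1[C@:2](C)(F)[C:7](=O)[O:5]1`. C2-C9 forms and C7-O5 forms, while C2-C7 and C9-O5 each drop to a single bond. The product holds a four-membered ring.

The step drawn here, read from left to right, is a [2+2] cycloaddition of a ketene with a carbonyl compound to a beta-lactone.

How hard should this closure be? The forecaster pictured O5 attacking C7 first and C2 reaching C9 as the ring closed. The forecaster reasoned that the fluorine on C2 would make C7 more electrophilic. It expected the methyl group on C2 to resist the approach of C9. The carbonate-bearing methylene group should slightly lower the nucleophilicity of O5. The forecaster assumed that no Lewis acid or solvent would stabilise the developing charge separation.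

What should the overall energy do? The forecaster reasoned that two pi bonds would give way to two new single bonds and a four-membered ring. It expected the strong new carbon-oxygen bond and the retained carbonyl to outweigh the cost of that ring. The fluorine on the new quaternary carbon and the loss of the cumulene should add further stabilisation.

How high is the climb? What follows is electronic energy at ωB97M-V/def2-TZVP on geometries from B3LYP-D3(BJ)/def2-SVP in the gas phase wherever nothing else is named, with each barrier counted from the separated molecules. The calculation finds a barrier of 19.1 kcal/mol in electronic energy above the separated molecules at ωB97M-V/def2-TZVP//B3LYP-D3(BJ)/def2-SVP in the gas phase. The blind forecast of 27.0 kcal/mol for the barrier in electronic energy above the separated molecules at ωB97M-V/def2-TZVP//B3LYP-D3(BJ)/def2-SVP in the gas phase lies 7.9 kcal/mol over the calculated value.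

What do the other kinds of energy make of the same saddle point? First comes a barrier of 19.9 kcal/mol in electronic energy with zero-point energy above the separated molecules at ωB97M-V/def2-TZVP//B3LYP-D3(BJ)/def2-SVP in the gas phase. Next the step shows a barrier of 19.3 kcal/mol in enthalpy above the separated molecules at ωB97M-V/def2-TZVP//B3LYP-D3(BJ)/def2-SVP in the gas phase. Free energy is the next kind. Its first form carries a barrier of 32.8 kcal/mol in free energy (harmonic, 1 atm) above the separated molecules at ωB97M-V/def2-TZVP//B3LYP-D3(BJ)/def2-SVP in the gas phase.

The treatment of low modes after Grimme gives each vibration an entropy between that of a harmonic oscillator and that of a free rotor, closer to the rotor the softer the vibration, while zero-point energy and enthalpy stay harmonic. That treatment brings a barrier of 33.7 kcal/mol in free energy (low modes after Grimme, 1 atm) above the separated molecules at ωB97M-V/def2-TZVP//B3LYP-D3(BJ)/def2-SVP in the gas phase.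

The standard state remains. Its change leaves a barrier of 30.9 kcal/mol in free energy (harmonic, 1 M) above the separated molecules at ωB97M-V/def2-TZVP//B3LYP-D3(BJ)/def2-SVP in the gas phase, and beside it stands a barrier of 31.8 kcal/mol in free energy (low modes after Grimme, 1 M) above the separated molecules at ωB97M-V/def2-TZVP//B3LYP-D3(BJ)/def2-SVP in the gas phase.

Where does the step lead? The path ends with a -42.2 kcal/mol reaction energy in electronic energy between the minima at the two ends of the path at ωB97M-V/def2-TZVP//B3LYP-D3(BJ)/def2-SVP in the gas phase. The same two ends carry a -38.4 kcal/mol reaction energy in electronic energy between the minima at the two ends of the path at B3LYP-D3(BJ)/def2-SVP in the gas phase. A further count of the step comes to a -47.0 kcal/mol reaction energy in electronic energy between the separate, relaxed molecules of the two sides at ωB97M-V/def2-TZVP//B3LYP-D3(BJ)/def2-SVP in the gas phase. The blind forecast of -26.0 kcal/mol for the reaction energy in electronic energy between the separate, relaxed molecules of the two sides at ωB97M-V/def2-TZVP//B3LYP-D3(BJ)/def2-SVP in the gas phase lies 21.0 kcal/mol over the calculated value.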